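How high is the barrier for this ring turn? Start with the drawing, and let your eye go to the bond that moves.

`Cc1cc(Cl)ccc1[C@H]1c2c([n:4][c:5](-[c:1]3[c:7]([O:3]C)ccc[cH:8]3)[n:9]2[CH:2](C)C)C(=O)N1c1cccc(Cl)c1F`

The moving bond is C5-C1, which joins the imidazole carbon C5 to the aryl carbon C1. The lactam ring fused to the imidazole, with its own aryl groups, serves here as the frame around that bond.

No bond forms or breaks: this is a turn about the single bond between two aromatic rings, through the point where they lie in one plane. Around C5-C1, C7 bears a methoxy group, C8 bears a hydrogen, N9 bears a branched alkyl carbon and N4 is bare. Going through the plane brings N9 past C8 and N4 past C7. Only this passage was computed, not the one that brings N9 past C7.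

The forecaster, working from the drawing alone, judged this flat form the easier of the pair on offer, reasoning that the small H8 meets the branched group while the methoxy sits beside the bare nitrogen. It still saw H8 pressing against the methine hydrogen H2, which points back toward the aryl ring, though it allowed that the group can rock and the bond angles can splay to ease that tight contact. It also reckoned that O3 comes near N4, leaving lone pairs facing each other in a real electrostatic repulsion with no hydrogen bond to offset it, and it kept the methoxy in its own ring plane with the methyl pointing away. Conjugation, it judged, wins back only a little energy when the rings lie flat, far less than those penalties combined. For the start, it pictured the branched group and the methoxy pushing the rings well out of plane, with the aryl ring leaning away from the alkyl group. From all this it settled on a moderate barrier.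

Now open the calculation. Gas phase and electronic energy hold throughout, and the start of the turn is the zero; a free energy is named as such. The numbers come from OrbMol v2, a neural network potential that learned from ωB97M-V/def2-TZVPD calculations; only one starting conformer was followed.

Here is the answer to your question: the calculation gives a barrier of 14.0 kcal/mol in electronic energy, and it gives 15.3 kcal/mol as a free energy of activation (298 K, low modes after Grimme). The guess for the barrier, 7.5 kcal/mol, lay 6.5 kcal/mol too low. Start and end differ by 0.0 kcal/mol in electronic energy and count as level. Counted in free energy, end minus start is 0.0 kcal/mol.

Next, walk through the geometry and take the forecaster's worries in order. At the saddle point H2···H8 is down to 1.70 Å. N4···O3 closes to 2.56 Å at the saddle point. The angle N9-C5-C1 reads 127° at the saddle point, against 123° at the start and 123° at the end. C5-C1 moves from 1.48 Å through 1.49 Å at the saddle point to 1.48 Å.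

Finish with the shape of the turn itself. The torsion angle N9-C5-C1-C7 measures 169° at the saddle point. At the saddle point the angle between the two ring planes comes to 9°; it is about 60° at the start and about 60° at the end. The forecast of 62° for the twist at the start was about 2° too wide.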